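As drawn in `C[C:2]#[N+:4][O-:1].CO/[CH:3]=[CH:7]\C>>CO[C@@H:3]1[O:1][N:4]=[C:2](C)[C@@H:7]1C`, the carbon C2 of `C[C:2]#[N+:4][O-:1]` bears a methyl group and is joined to N4, which in turn is joined to O1, with a formal positive charge on N4 and a formal negative charge on O1; in `C/[CH:7]=[CH:3]\OC` the two alkene carbons are C3, which bears a methoxy group and one hydrogen, and C7, which bears a methyl group and one hydrogen. As drawn, from left to right, this step is a 1,3-dipolar cycloaddition of a nitrile oxide to an alkene. The nitrile oxide contributes the three atoms of the chain C2, N4, O1, and the alkene contributes its two carbons, C3 and C7. Two bonds form: C2-C7 joins the nitrile carbon to the methyl-bearing alkene carbon, and O1-C3 joins the oxygen to the methoxy-bearing alkene carbon. No bond breaks as drawn. C7-C3 drops to a single bond, and C2-N4 goes from a triple to a double bond. The formal charges on N4 and O1 are absent from the product `CO[C@@H:3]1[O:1][N:4]=[C:2](C)[C@@H:7]1C`, which is drawn as a neutral molecule. Its ring runs through O1, N4, C2, C7 and C3 and closes back at O1. In the product C3 holds two oxygens, the ring oxygen O1 and the oxygen of the methoxy group, beside its hydrogen and C7. C7 holds its methyl group, its hydrogen, C3 and C2. C2 keeps its methyl group, is bonded to C7 and is doubly bonded to N4, and N4 is singly bonded to O1. The two methyl groups therefore stand on neighbouring ring atoms, C2 and C7, and the methoxy group stands on C3, the ring atom between C7 and O1. C3 and C7 are drawn as stereocentres in the product, each with one hydrogen. At the saddle point the reacting atoms O1, N4, C2, C7 and C3 form a ring of five atoms. How far a bond has come means the share that it has made of its change in Wiberg bond order between the path's two ends; energies are electronic, at B3LYP-D3(BJ)/def2-SVP, in the gas phase, counted from the complex of the two partners. This step's barrier is 15.4 kcal/mol and its reaction energy -39.4 kcal/mol. The saddle point in numbers: C2-C7 2.21 Å (bond order 0.29) and O1-C3 2.49 Å (bond order 0.16). On the mean the two forming bonds have come 24% of their way at the saddle point; the 1,461 steps of its class computed alike show a median of 26%, eight of ten between 21% and 31%: this step lies inside that span. Cut in two at their median reaction energy, -34.6 kcal/mol, these steps part so: the more downhill half has its saddle points at a median of 24%, the other half at 29%: in this class the bonds have come less far at the saddle points of the more downhill steps; this step is of the more downhill half. Three classes computed alike, in the order of their median reaction energies, each with that median and with the median of how far the bonds have come at its saddle points: this step's own class, 1,461 steps: -34.6 kcal/mol, 26%; 165 steps of the kind a hetero-Diels-Alder reaction of a heterodiene with an alkene: -29.0 kcal/mol, 35%; 67 steps of the kind a [1,7]-sigmatropic hydrogen shift: -3.7 kcal/mol, 49%. In this step's class the bonds have come within 5 points of the class's median in eight of ten or more of the steps: so much to allow for on a next step of the class; less far the more downhill that next step is. For steps of this kind the more reliable ωB97M-V/def2-TZVP puts the reaction energy about 10 kcal/mol lower than B3LYP-D3(BJ)/def2-SVP does, which would make it about -49 kcal/mol for this step. At ωB97M-V/def2-TZVP the median reaction energy for this step's class would be about -45 kcal/mol in place of -34.6 kcal/mol.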